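`CCC(C)=[C:1]=[O:4].O=[C:9]=[CH:3]C(F)(F)F`

Two bonds have to be made here: C3-C1 forms and C9-O4 forms. Two others stay in place but lose order: C3-C9 drops to a single bond and C1-O4 drops to a single bond. Nothing is cut outright. Take the two partners as drawn, `CCC(C)=[C:1]=[O:4]` and `O=[C:9]=[CH:3]C(F)(F)F`. C1 is the central carbon of the first, and O4 is its oxygen. C9 is the central carbon of the second, and C3 carries a hydrogen and the trifluoromethyl group. C9 keeps its own second oxygen as a carbonyl group. The ethyl and methyl groups stay on their own carbon, which remains doubly bonded to C1.

The product drawn, `CC/C(C)=C1\OC(=O)[C@@H]1C(F)(F)F`, holds a four-membered ring with one oxygen in it. The step drawn here, read from left to right, is a [2+2] cycloaddition of two ketenes to a 4-alkylidene beta-lactone (the diketene type).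

The saddle point and the minima on both sides were optimised at B3LYP-D3(BJ)/def2-SVP, and every other level used here is a single point on those geometries. How high is the barrier on the level of the geometry? What number does each other level put on this one saddle point? And how far does each stand from the geometry's own level?

Energies are given in electronic energy at B3LYP-D3(BJ)/def2-SVP in the gas phase, unless something else is named, and a barrier is counted from the separated molecules. For the level of the geometry, the calculation gives a barrier of 24.1 kcal/mol in electronic energy above the separated molecules at B3LYP-D3(BJ)/def2-SVP in the gas phase. Swapping the basis set and keeping the rest leads to a barrier of 21.5 kcal/mol in electronic energy above the separated molecules at B3LYP-D3(BJ)/6-31G(d)//B3LYP-D3(BJ)/def2-SVP in the gas phase. Putting a second functional on that basis set yields a barrier of 25.0 kcal/mol in electronic energy above the separated molecules at M06-2X/6-31G(d)//B3LYP-D3(BJ)/def2-SVP in the gas phase. That functional on its other basis set comes out at a barrier of 29.1 kcal/mol in electronic energy above the separated molecules at M06-2X/def2-TZVP//B3LYP-D3(BJ)/def2-SVP in the gas phase. The list closes with a third functional and a third basis set, and on the same geometries these yield a barrier of 28.6 kcal/mol in electronic energy above the separated molecules at ωB97X-D/6-311+G(d,p)//B3LYP-D3(BJ)/def2-SVP in the gas phase.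

Now the whole change, from the two ketenes to the ring product. The level of the geometry puts down a reaction energy of -32.7 kcal/mol in electronic energy between the separate, relaxed molecules of the two sides at B3LYP-D3(BJ)/def2-SVP in the gas phase. In the same order of levels, the next entry is a reaction energy of -34.2 kcal/mol in electronic energy between the separate, relaxed molecules of the two sides at B3LYP-D3(BJ)/6-31G(d)//B3LYP-D3(BJ)/def2-SVP in the gas phase. After that stands a reaction energy of -37.5 kcal/mol in electronic energy between the separate, relaxed molecules of the two sides at M06-2X/6-31G(d)//B3LYP-D3(BJ)/def2-SVP in the gas phase. The fourth entry is a reaction energy of -29.7 kcal/mol in electronic energy between the separate, relaxed molecules of the two sides at M06-2X/def2-TZVP//B3LYP-D3(BJ)/def2-SVP in the gas phase. The series ends with a reaction energy of -31.1 kcal/mol in electronic energy between the separate, relaxed molecules of the two sides at ωB97X-D/6-311+G(d,p)//B3LYP-D3(BJ)/def2-SVP in the gas phase.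

Back to the barrier, and to the distance of each level from the one that found the geometry. Begin with the swap of basis set: set against B3LYP-D3(BJ)/def2-SVP, B3LYP-D3(BJ)/6-31G(d)//B3LYP-D3(BJ)/def2-SVP lowers the barrier, counted from the separated molecules, by 2.6 kcal/mol, both in electronic energy in the gas phase. With the second functional on that basis set, set against B3LYP-D3(BJ)/def2-SVP, M06-2X/6-31G(d)//B3LYP-D3(BJ)/def2-SVP moves the barrier, counted from the separated molecules, by 0.9 kcal/mol, which counts as about the same, both in electronic energy in the gas phase. Its other basis set comes next: set against B3LYP-D3(BJ)/def2-SVP, M06-2X/def2-TZVP//B3LYP-D3(BJ)/def2-SVP raises the barrier, counted from the separated molecules, by 5.0 kcal/mol, both in electronic energy in the gas phase. For the third functional, set against B3LYP-D3(BJ)/def2-SVP, ωB97X-D/6-311+G(d,p)//B3LYP-D3(BJ)/def2-SVP raises the barrier, counted from the separated molecules, by 4.5 kcal/mol, both in electronic energy in the gas phase.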